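Look at what hangs on the reacting atoms. In `[S-:6][N+:7]#[C:1]c1ccc(C2CC2)cc1`, C1 carries a benzene ring with a cyclopropyl group at its para position. Next to C1 stands N7, with a formal plus charge, and then S6, with a formal minus charge. And the other molecule, `[CH:9]#[C:8]Br`? Bromine sits on C8, hydrogen on C9. Drawn in full, with labels, the step is `c1cc([C:1]#[N+:7][S-:6])ccc1C1CC1.Br[C:8]#[CH:9]>>Br[c:8]1[c:1](-c2ccc(C3CC3)cc2)[n:7][s:6][cH:9]1`.

The step drawn here, read from left to right, is a 1,3-dipolar cycloaddition of a nitrile sulfide to an alkyne. Which bonds must form? C1-C8 and S6-C9, one new bond at each end of the chain of C1, N7 and S6. The product is drawn with a five-membered ring, and bromine stands on the carbon beside the one that bears the benzene ring.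

The saddle point of this step and the minima on both sides were optimised at B3LYP-D3(BJ)/def2-SVP. Every other level here is a single point on those structures. How high is the barrier at the geometry's own level? What do the other levels give? And how far does each of them stand from the first? Barriers are counted from the separated molecules; unless something else is named they are given in electronic energy, in the gas phase, at B3LYP-D3(BJ)/def2-SVP.

Start at the geometry's own level, where you find a barrier in electronic energy above the separated molecules at B3LYP-D3(BJ)/def2-SVP in the gas phase that comes to 7.7 kcal/mol. What happens with the next basis set, the functional kept? You get a barrier in electronic energy above the separated molecules at B3LYP-D3(BJ)/def2-TZVP//B3LYP-D3(BJ)/def2-SVP in the gas phase that comes to 9.6 kcal/mol. And with another functional on that basis set? The calculation arrives at a barrier in electronic energy above the separated molecules at ωB97X-D/def2-TZVP//B3LYP-D3(BJ)/def2-SVP in the gas phase that comes to 13.9 kcal/mol.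

Now turn to the far end of the path. What separates the two sides of the step? At the geometry's own level you have a reaction energy of -82.3 kcal/mol in electronic energy between the separate, relaxed molecules of the two sides at B3LYP-D3(BJ)/def2-SVP in the gas phase. Next comes a reaction energy of -80.4 kcal/mol in electronic energy between the separate, relaxed molecules of the two sides at B3LYP-D3(BJ)/def2-TZVP//B3LYP-D3(BJ)/def2-SVP in the gas phase. The third level gives a reaction energy of -86.4 kcal/mol in electronic energy between the separate, relaxed molecules of the two sides at ωB97X-D/def2-TZVP//B3LYP-D3(BJ)/def2-SVP in the gas phase.

Back to the barrier, and to the shift at each level, taken in the same order. What does the basis set do here? In electronic energy in the gas phase, the change from B3LYP-D3(BJ)/def2-SVP to B3LYP-D3(BJ)/def2-TZVP//B3LYP-D3(BJ)/def2-SVP raises the barrier, counted from the separated molecules, by 1.8 kcal/mol. And the third level? In electronic energy in the gas phase, the change from B3LYP-D3(BJ)/def2-SVP to ωB97X-D/def2-TZVP//B3LYP-D3(BJ)/def2-SVP raises the barrier, counted from the separated molecules, by 6.1 kcal/mol.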